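Take the step as drawn: `C[C:9]1=[N+:8]([O-:2])CCC1.C/[CH:4]=[CH:3]/C(F)(F)F>>C[C@:9]12CCC[N:8]1[O:2][C@H:3](C(F)(F)F)[C@H:4]2C`. On the left, C9 carries a methyl group and stands in a five-membered ring with N8, to which it is joined by a double bond. N8 bears a formal positive charge, and O2, bonded to N8, bears a formal negative charge. In the other molecule, C4 carries a methyl group and C3 a trifluoromethyl group, and each of these two carbons also has one hydrogen.

The step drawn here, read from left to right, is a 1,3-dipolar cycloaddition of a nitrone to an alkene.

What changes between the two sides? C9-C4 forms and O2-C3 forms, so two bonds form. C9-N8 drops to a single bond, and C4-C3 drops to a single bond. On the right, a new five-membered ring holds C9, N8, O2, C3 and C4, and the drawn product has stereocentres at C9, C3 and C4.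

The calculation located the saddle point of this step, endo in shape, and the minima on both sides at B3LYP-D3(BJ)/def2-SVP. Every other level in this text is a single point on those structures. What does each of those levels do to the barrier? How high is the barrier at each of them? And what reaction energy does each one give? Here the level is B3LYP-D3(BJ)/def2-SVP in the gas phase, energies are told in electronic energy and a barrier is measured from the separated molecules, save where something else is named.

Begin with the dispersion term. At B3LYP-D3(BJ)/def2-SVP, in electronic energy, the D3(BJ) dispersion term lowers the barrier, counted from the separated molecules, by 11.0 kcal/mol.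

What does B3LYP-D3(BJ)/def2-TZVP, a new basis set on the same structures, do to the barrier? Set against B3LYP-D3(BJ)/def2-SVP, B3LYP-D3(BJ)/def2-TZVP//B3LYP-D3(BJ)/def2-SVP raises the barrier, counted from the separated molecules, by 7.2 kcal/mol; both barriers are in electronic energy in the gas phase.

The next question concerns a new functional in that basis set, ωB97M-V/def2-TZVP. Set against B3LYP-D3(BJ)/def2-SVP, ωB97M-V/def2-TZVP//B3LYP-D3(BJ)/def2-SVP raises the barrier, counted from the separated molecules, by 5.7 kcal/mol; both barriers are in electronic energy in the gas phase.

With the shifts told, the barriers themselves can stand in the same order. The optimised structures come with a 10.1 kcal/mol barrier at B3LYP-D3(BJ)/def2-SVP in the gas phase, in electronic energy, above the separated molecules. Next in line is a 21.1 kcal/mol barrier at B3LYP/def2-SVP//B3LYP-D3(BJ)/def2-SVP in the gas phase, in electronic energy, above the separated molecules. After that stands a 17.3 kcal/mol barrier at B3LYP-D3(BJ)/def2-TZVP//B3LYP-D3(BJ)/def2-SVP in the gas phase, in electronic energy, above the separated molecules. The row of barriers closes with a 15.8 kcal/mol barrier at ωB97M-V/def2-TZVP//B3LYP-D3(BJ)/def2-SVP in the gas phase, in electronic energy, above the separated molecules.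

Now the other end of the step, the product set against the two starting molecules. How does that figure read, level by level? The calculation arrives at a reaction energy of -24.2 kcal/mol at B3LYP-D3(BJ)/def2-SVP in the gas phase, in electronic energy, between the separate, relaxed molecules of the two sides. Beside it stands a reaction energy of -14.4 kcal/mol at B3LYP/def2-SVP//B3LYP-D3(BJ)/def2-SVP in the gas phase, in electronic energy, between the separate, relaxed molecules of the two sides. Then comes a reaction energy of -16.1 kcal/mol at B3LYP-D3(BJ)/def2-TZVP//B3LYP-D3(BJ)/def2-SVP in the gas phase, in electronic energy, between the separate, relaxed molecules of the two sides. The final entry is a reaction energy of -29.4 kcal/mol at ωB97M-V/def2-TZVP//B3LYP-D3(BJ)/def2-SVP in the gas phase, in electronic energy, between the separate, relaxed molecules of the two sides. Endo and exo go by the alkene's methyl group here, and not by its trifluoromethyl group.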